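How far does the barrier of this step shift between two kinds of calculation, and what do I allow for on the next step of its kind?

Let us start with what is drawn at the reacting atoms: `C[C:5]#[N+:3][N-:1]c1ccccc1.CS[C:8]#[C:9]C>>CS[c:8]1[n:1](-c2ccccc2)[n:3][c:5](C)[c:9]1C`. The step drawn here, read from left to right, is a 1,3-dipolar cycloaddition of a nitrile imine to an alkyne.

Take the left-hand molecule. Its reacting part is a row of three atoms: C5, N3 and N1. C5 bears a methyl group and is drawn with a triple bond to N3. N3 carries the formal positive charge and is singly bonded to N1. N1 carries the formal negative charge and bears a phenyl group.

Now the partner. Its two reacting atoms, C8 and C9, are joined by a triple bond. C8 bears a methylthio group, attached through sulfur, and C9 bears a methyl group. The two ends of this triple bond therefore differ, and the drawing says which end goes where. The new bond C5-C9 forms between the two carbons that bear methyl groups. The new bond N1-C8 forms between the nitrogen that bears the phenyl group and the carbon that bears sulfur. Two bonds form, and none breaks. C5-N3 and C9-C8 are drawn triple on the left and stand as ring bonds on the right.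

What is new in the product is a five-membered ring of three carbons and two adjacent nitrogens. N1 now holds N3, C8 and the phenyl group, C8 holds N1, C9 and sulfur, and C9 holds C8, C5 and its methyl group. The formal charges are gone.

Both barriers are electronic energies in the gas phase, counted from the separated molecules, on geometries from B3LYP-D3(BJ)/def2-SVP.

13.4 kcal/mol at B3LYP/def2-SVP, 4.3 kcal/mol at B3LYP-D3(BJ)/def2-SVP: this step's barrier moves by -9.1 kcal/mol between the two.

Of its class 108 steps are computed alike: for them that move has a median of -5.9 kcal/mol, and eight of ten lie between -7.6 kcal/mol and -4.8 kcal/mol: this step lies under the lower end of that span.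

Add the class's median to a barrier at B3LYP/def2-SVP: in eight of ten or more of these steps the sum lay within 1.7 kcal/mol of the barrier at B3LYP-D3(BJ)/def2-SVP; on a next step of the class allow for as much.

On this step itself 13.4 kcal/mol with the median added gives 7.5 kcal/mol, 3.2 kcal/mol from the 4.3 kcal/mol at B3LYP-D3(BJ)/def2-SVP: outside that allowance; taken as it is, the barrier at B3LYP/def2-SVP misses that at B3LYP-D3(BJ)/def2-SVP by 9.1 kcal/mol; this step is one of the 108 steps counted.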